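The step is drawn as `[Pd+:6]<-1([C@@H:4]([CH2:3]c2c3cccnc3c(CNCC3(S(N(C)C)(=O)=O)CC3)cc2)C(=O)OC)<-[P:5](C)(C)CCC[P:1]1(C)C>>[PdH+:6]<-1<-2(<-[CH:3](=[CH:4]2C(=O)OC)c2ccc(c3c2cccn3)CNCC2(S(=O)(N(C)C)=O)CC2)<-[P:5](C)(CCC[P:1]1(C)C)C` At the far end, a cyclopropane ring carries a sulfonyl group bearing a dimethylamino group. The same ring carbon holds a methylene that leads through a secondary amine and a second methylene to the carbocyclic ring of a quinoline. Across that ring sits C3, which bears H3 and is bonded to C4, and C4 carries a methyl ester and is bonded to Pd6. In the starting complex Pd6 bears bis(dimethylphosphino)propane. The source of the structures and energies is OrbMol v2, which is a neural network potential. The drawing leaves it out, but at the start H3 and C3 are already held by Pd6, an agostic contact. The step is a beta-hydride elimination at cationic palladium. In the drawing Pd6-H3 forms while C3-H3 breaks; C3 joins Pd6 as part of the bound alkene. This is a single step of the cycle, from a complex treated as already formed.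

The forecaster had the drawing, the type of step and a note on the start, and no number. It reasoned that the side-on hold left no need for rotation or ligand loss, only a slide of H3 onto Pd6 while C3 and C4 developed their double bond. The compact, electron-rich chelate would help the metal accept the hydride, which pointed to a small barrier. The ester on C4, it judged, strengthened the Pd6-C4 bond, and weakening that bond would cost something, while the aryl group on C3 helped the new alkene by conjugation. An electron-poor alkene, it added, held less well to a cationic centre. With H3 facing P5, an unhappy pairing of two strongly held partners, the forecaster placed the end mildly uphill. That pointed to a late saddle point, with Pd6-H3 almost finished and C3-H3 well stretched.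

OrbMol v2 approximates ωB97M-V/def2-TZVPD, and a small network taught at that level on similar steps corrected the electronic energies. The whole is a cation with one charge, taken without a counterion. Barriers count from the first minimum, as gas-phase electronic energy, save where noted. The step climbs over a 7.5 kcal/mol barrier in electronic energy. A single initial conformer underlies the barrier. The guess for the barrier in electronic energy, 5.0 kcal/mol, came out 2.5 kcal/mol too low. Zero-point energy is not part of the electronic energies, while a hydrogen moves in this step. The climb also carries a free energy barrier of 6.9 kcal/mol at 298 K and one atmosphere (low modes after Grimme). The thermal terms come from the uncorrected potential. Counted from the start, the final form is 4.6 kcal/mol higher in electronic energy. The guess for the end minus the start in electronic energy, 3.0 kcal/mol, lay 1.6 kcal/mol too low. The free energy of the step at 298 K comes to 5.0 kcal/mol. One barrier of the step, forward or back, is near the error of the method.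

The geometry begins with the moving hydrogen. At the outset C3-H3 is 1.16 Å, at the top 1.73 Å. The guess for C3-H3 at the saddle, 1.50 Å, was 0.23 Å too short. Pd6-H3 runs from 1.60 Å at the top to 1.58 Å at the finish. On Pd6-H3 at the saddle point the forecaster named 1.62 Å, which is 0.02 Å too long. The carbon framework on the metal follows along the path. Pd6-C3 is 2.38 Å at the outset and 2.29 Å at the top. Pd6-C4 passes from 2.04 Å through 2.15 Å at the top to 2.29 Å. C4-C3 moves from 1.51 Å at the outset to 1.41 Å at the top and to 1.37 Å at the finish. The chelate takes part as well. Pd6-P5 goes from 2.25 Å at the outset to 2.34 Å at the top and to 2.38 Å at the finish. At the top Pd6-P1 comes to 2.28 Å; it is 2.34 Å at the outset and 2.23 Å at the finish. On Pd6, C4 lies opposite P1 at the start and the former H3 opposite P5 at the end, and no rearranged form was examined. At the end the two groups on the bound alkene stand on opposite sides of the double bond.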